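What sits on the reacting atoms before anything moves? In `C[C:8](C)=[N+:7]=[N-:2]` the carbon end C8 carries two methyl groups, while the nitrogen at the other end of the chain, N2, carries no group at all. In `COC(OC)[C:1]#[CH:9]` the triple bond joins C1 and C9. C1 bears a carbon with two methoxy groups, and C9 bears a hydrogen.

What must happen is plain from the drawings: C8 and N2 each need a new partner, and the triple bond offers two carbons. That leaves two pairings. On the path named substituted carbon at carbon, C8-C1 forms and N2-C9 forms: `C[C:8](C)=[N+:7]=[N-:2].COC(OC)[C:1]#[CH:9]>>COC(OC)[C:1]1=[CH:9][N:2]=[N:7][C:8]1(C)C`. On the path named substituted carbon at nitrogen, C8-C9 forms and N2-C1 forms: `C[C:8](C)=[N+:7]=[N-:2].COC(OC)[C:1]#[CH:9]>>COC(OC)[C:1]1=[CH:9][C:8](C)(C)[N:7]=[N:2]1`. Each product is a ring of five atoms. In `COC(OC)[C:1]1=[CH:9][N:2]=[N:7][C:8]1(C)C` the dimethyl carbon C8 is bonded to C1, and in `COC(OC)[C:1]1=[CH:9][C:8](C)(C)[N:7]=[N:2]1` C8 is bonded to C9 while C1 is bonded to N2.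

What might one guess from the drawings alone? The forecaster reasoned that the filled orbital of the dipole would be concentrated on C8 and that the two methyl groups would make that carbon even more nucleophilic. The forecaster expected the group on C1 to be a weak acceptor that would leave the larger empty lobe on C9. The forecaster argued that pairing C8 with C9 and N2 with C1 would be the better electronic match. The forecaster reasoned that joining C8 to C1 would bring the two most encumbered atoms together, and that N2 would be the natural partner for C1. The forecaster expected that the substituted carbon at nitrogen path would have the lower barrier.

The level is ωB97M-V/def2-TZVP//B3LYP-D3(BJ)/def2-SVP in the gas phase, the energies are given in electronic energy and a barrier is counted from the separated molecules, unless something else is named. On the barriers, the blind forecast that the substituted carbon at nitrogen path would have the lower barrier does not hold: the barrier in electronic energy above the separated molecules at ωB97M-V/def2-TZVP//B3LYP-D3(BJ)/def2-SVP in the gas phase on the substituted carbon at carbon path, 10.5 kcal/mol, and that on the substituted carbon at nitrogen path, 10.2 kcal/mol, are about the same.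

Two barriers say nothing yet about the structures behind them, and those have to be looked at next. How close have the new partners come at each saddle point? On both paths the reacting atoms form a ring of five atoms there. For the pairing that joins C8 to C1, the optimised structure has lengths of 2.34 Å for C8-C1 and 2.28 Å for N2-C9 at the transition state of the substituted carbon at carbon path.

A distance needs a scale beside it before it can say how far a bond has come. For that scale, the bond orders are of Wiberg's kind, in the IAO basis, at B3LYP-D3(BJ)/def2-SVP. On this path, C8-C1 has made 26% of its change in bond order at the transition state of the substituted carbon at carbon path, and N2-C9 has made 23% of its change in bond order. Is one of these two bonds really out in front? C8-C1 and N2-C9 are about equally far along at the transition state of the substituted carbon at carbon path.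

The rival path has to answer the same questions. Its saddle point has lengths of 2.24 Å for C8-C9 and 2.37 Å for N2-C1 at the transition state of the substituted carbon at nitrogen path. Here C8-C9 has made 28% of its change in bond order, and N2-C1 has made 20% of its change in bond order.

Where do these structures stand on the way from the starting molecules to the rings? The transition state is early in both paths.

Does the gap between the two barriers separate the paths at all? The calculation has it that the barrier in electronic energy above the separated molecules at ωB97M-V/def2-TZVP//B3LYP-D3(BJ)/def2-SVP in the gas phase of the substituted carbon at nitrogen path and that of the substituted carbon at carbon path lie 0.3 kcal/mol apart, which counts as about the same. The substituted carbon at nitrogen path and the substituted carbon at carbon path lie too close to name a winner.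

What about the far end of each path, where two different rings are reached? Setting the two products side by side, the reaction energy in electronic energy between the separate, relaxed molecules of the two sides at ωB97M-V/def2-TZVP//B3LYP-D3(BJ)/def2-SVP in the gas phase on the substituted carbon at nitrogen path, -61.6 kcal/mol, is higher than that on the substituted carbon at carbon path, -63.4 kcal/mol.

One check remains, and a sceptic would ask for it: the same two barriers at the level used for the geometries. The barrier in electronic energy above the separated molecules at B3LYP-D3(BJ)/def2-SVP in the gas phase on the substituted carbon at carbon path, 6.8 kcal/mol, and that on the substituted carbon at nitrogen path, 7.5 kcal/mol, are about the same.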